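`Clc1ccc([C:1]2=[CH:3][CH:7]=[CH:9][CH2:6][S:2]2)cc1>>Clc1ccc([C:1](/[CH:3]=[CH:7]\[CH:9]=[CH2:6])=[S:2])cc1`

`COC(=O)[C:1]1=[CH:3][CH:7]=[CH:9][CH2:6][S:2]1>>COC(=O)[C:1](/[CH:3]=[CH:7]\[CH:9]=[CH2:6])=[S:2]`

Taken from left to right as drawn, each of the two reactions is a six-electron ring opening of a 2H-thiopyran, in which the bond from sulfur to the saturated ring carbon breaks, to an open-chain thiocarbonyl compound with a cis middle double bond.

The 4-chlorophenyl member and the methoxycarbonyl member share the same reacting atoms: S2, C1, C3, C7, C9 and C6. On the left-hand side of each reaction, these six atoms make up one ring with double bonds at C3-C1 and C9-C7, and C6 is a methylene carbon joined to S2 and C9. On the right-hand side the ring is gone, and a chain runs from S2 through C1, C3, C7 and C9 to a methylene end at C6. S2-C6 breaks. S2-C1 rises to a double bond, the thiocarbonyl group of the right-hand side. C7-C3 rises to a double bond, and C6-C9 rises to a double bond. C3-C1 drops to a single bond, and C9-C7 drops to a single bond. The one group that is changed sits on C1, an atom whose bonds change, on both sides of each reaction. In the 4-chlorophenyl member it is a benzene ring bonded to C1 through a ring carbon, with chlorine in the para position to that bond. In the methoxycarbonyl member it is an ester group bonded to C1 through its carbonyl carbon.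

Neither the kind of energy nor the medium changes: each number is an electronic reaction energy in the gas phase; both reaction energies are defined alike: the difference between the reactant and the product, each at its lowest located minimum, with the left-hand side subtracted; structures are not part of the comparison: reactants and products are those optimised at B3LYP-D3(BJ)/def2-SVP for both levels; which member has the lower, that is the more negative, reaction energy is said only for differences above 1.0 kcal/mol.

For the reaction energy at M06-2X/def2-TZVP the calculation returns 20.0 kcal/mol for the 4-chlorophenyl member and 24.2 kcal/mol for the methoxycarbonyl member, so that the 4-chlorophenyl member lies 4.2 kcal/mol lower.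

The reaction energies at ωB97M-V/def2-TZVP are 20.8 kcal/mol (the 4-chlorophenyl member) and 25.3 kcal/mol (the methoxycarbonyl member); the difference comes to 4.5 kcal/mol, and the lower value belongs to the 4-chlorophenyl member.

Subtracting the 4-chlorophenyl member's reaction energy from the methoxycarbonyl member's gives the energy of a formal exchange: the methoxycarbonyl member's reaction forwards, the 4-chlorophenyl member's backwards.

On going from M06-2X/def2-TZVP to ωB97M-V/def2-TZVP the reaction energy of the 4-chlorophenyl member shifts by +0.8 kcal/mol, the one of the methoxycarbonyl member by +1.1 kcal/mol; that takes the difference from +4.2 kcal/mol to +4.5 kcal/mol: a change of 0.3 kcal/mol.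

For this class the count runs over 263 pairs, which draw on 242 reactions: 0.3 kcal/mol is the median size of a difference's change, 1.4 kcal/mol that of a reaction energy's shift; in eight pairs out of ten the change is 0.5 kcal/mol or less; a lower member can be named at M06-2X/def2-TZVP in 221 pairs: at ωB97M-V/def2-TZVP the same member is lower in 217, the other in none, and the call is too close in 4; the pairs counted for the class include this pair.

On a further pair from this class, the difference at M06-2X/def2-TZVP is kept as the estimate at ωB97M-V/def2-TZVP, with 0.5 kcal/mol either way covering eight cases out of ten; of the 221 ranked pairs the ranking survives in 217; one reaction energy alone shifts by 1.4 kcal/mol in the median, at least double the 0.3 kcal/mol of a difference; what is measured is the change of level, not the error of either level.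

Held against that rule, this pair's difference changes by 0.3 kcal/mol, within the rule's 0.5 kcal/mol; and the 4-chlorophenyl member keeps the lower reaction energy from M06-2X/def2-TZVP to ωB97M-V/def2-TZVP.

How often such an estimate holds was counted on some computed cases of the class; for further cases it may hold less often.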